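Nothing here is taken on trust, and the drawings come ahead of every figure. The first reaction is `C=[CH:8][O:3]C.N/[CH:14]=[CH:5]\N>>C=[CH:8][C@@H:14](N)[C@@H:5](N)[O:3]C`, and the second reaction is `[H]/[N:11]=[CH:2]\[CH:4]=[N:13]\[H].[OH2:9]>>[NH2:13]/[CH:4]=[CH:2]\[NH:11][OH:9]`.

Read the first of them atom by atom. One reactant is a vinyl ether: O3 carries a methyl group and a vinyl group, the latter attached through C8. The other reactant is an alkene with an amino group and a hydrogen on each of its two carbons, C5 and C14.

What must change can be counted off the two sides. C8 starts on O3 and ends on C14. So C8-O3 breaks and C8-C14 forms. O3 stays in the product with its methyl group, and a new bond O3-C5 forms. C5-C14, a double bond in the reactant, drops to a single bond. The reacting atoms C8, O3, C5 and C14 make a ring of four atoms at the transition state.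

Now check the bookkeeping on the product side. C5 bears its amino group, its hydrogen and a methoxy group. C14 bears its amino group, its hydrogen and the vinyl group. The double bond of the vinyl group is drawn on both sides and stands nowhere among the changes. Every atom of the reactants reappears, and C5 and C14 are now drawn as stereocentres. The vinyl carbon-oxygen bond of the ether has been added across the double bond of the alkene.

Only the calculation can say how high the saddle point of that ring of four atoms stands. Each barrier is counted from the separated molecules; all stand at ωB97M-V/def2-TZVP on geometries from B3LYP-D3(BJ)/def2-SVP in the gas phase. A frequency calculation at B3LYP-D3(BJ)/def2-SVP gives the zero-point and thermal terms; the temperature is 298.15 K. From electronic energy to free energy, the first reaction's barrier in kcal/mol reads 48.1 (electronic energy), 48.3 (zero-point energy added), 47.4 (enthalpy), 61.1 (free energy, harmonic, 1 atm), 59.4 (free energy, low modes after Grimme, 1 M).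

Turn now to the other drawing. The second reaction starts from a diimine whose backbone runs N11, C2, C4, N13: a double bond joins N11 to C2, a single bond joins C2 to C4, a double bond joins C4 to N13, and each nitrogen carries one hydrogen. The other reactant is water, with O9 as its oxygen and H9 as the hydrogen that moves.

Follow H9 from its oxygen to the nitrogen: O9-H9 breaks and N13-H9 forms. The hydroxyl group left over goes to the other nitrogen, and N11-O9 forms. The backbone then rearranges its bonds: N11-C2 drops to a single bond, N13-C4 drops to a single bond, and C2-C4 rises to a double bond. Counted round, N13, C4, C2, N11, O9 and H9 close a ring of six atoms at the transition state.

The same bookkeeping applies here. In the product N13 bears two hydrogens, N11 bears a hydrogen and a hydroxyl group, and a carbon-carbon double bond stands where the backbone held a single bond. Every atom of the reactants is accounted for once more, and no carbon of this product is drawn as a stereocentre.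

And where does the calculation place the saddle point of that ring of six atoms? From electronic energy to free energy, the second reaction's barrier in kcal/mol reads 46.0 (electronic energy), 47.2 (zero-point energy added), 45.5 (enthalpy), 57.3 (free energy, harmonic, 1 atm), 55.4 (free energy, low modes after Grimme, 1 M). From 1 atm to 1 M both free-energy barriers fall by 1.9 kcal/mol at 298.15 K (RT ln 24.46): in each reaction two molecules become one saddle point. What is left of the last step once the standard state is set aside, about +0.3 in the first reaction and about 0.0 kcal/mol in the second, is the low modes' treatment after Grimme.

Lay the two drawings next to each other. In each reaction two bonds form and one breaks, each product holds one carbon-carbon double bond, and an amino group stands in each product. The ring at the transition state has four atoms in one and six in the other. The bond that breaks joins carbon to oxygen in one and oxygen to hydrogen in the other. A new bond between carbons appears only in the reaction of the vinyl ether, and a new bond between nitrogen and oxygen only in the reaction of water. In the reaction of water, H9 passes from oxygen to nitrogen inside the ring of six. In the reaction of the vinyl ether, each ring atom is carbon or oxygen, and every hydrogen stays on the atom that bears it in the drawing.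

Counted over both drawings, one or more of the bonds that form or break in the second reaction end at a hydrogen atom, in the first reaction none does; both start from two molecules and end as one; the two are paired because their electronic barriers lie within 5.0 kcal/mol, their heavy atoms within three, they share no molecule and are not of one class. The first reaction's barrier is the higher in both: by 2.1 kcal/mol in electronic energy and by 4.0 kcal/mol in free energy (low modes after Grimme, 1 M), a gap wider by 1.9 kcal/mol. Zero-point energy changes the first reaction's barrier less the second's by -1.0, the step to enthalpy by +0.8, the step to free energy by +1.9 and the last step by +0.2 kcal/mol; a plus raises the first reaction's barrier against the second's. The largest of the four parts is that of the step to free energy; among pairs of this kind (a hydrogen at the changing bonds in one reaction alone; both from two molecules to one) chosen as this one is, computed alike, in which one step leads at all, it is that step in 42 of every 100; the step to free energy and zero-point energy pull against each other. Going from enthalpy to free energy (harmonic, 1 atm) moves the first reaction's barrier by +13.7 and the second reaction's by +11.8 kcal/mol: the first reaction's step is the higher by 1.9 kcal/mol. Of the first reaction's step of +13.7 kcal/mol from enthalpy to free energy (harmonic, 1 atm), translation gives +10.8, rotation +5.8, the vibrations -2.9 kcal/mol. The second reaction's step from enthalpy to free energy (harmonic, 1 atm), +11.8 kcal/mol, by its parts: +10.1 from translation, +2.5 from rotation, -0.8 kcal/mol from vibrations. The gap between the two steps comes from the motion of whole molecules (translation and rotation), 4.0 kcal/mol; 2.1 kcal/mol of it is taken back by the vibrations; the larger of the two differences comes from the motion of whole molecules in 82 of 100 pairs of this kind in which this step leads. In 67 of 100 pairs of this kind the zero-point step is the lower where a hydrogen is among the atoms whose bonds form or break; in this pair it is the other way round; here every pair of the kind is counted, whichever step leads, and only the two zero-point steps are compared.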